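Picture what the forecaster had in front of it: the drawn reactant, the drawn product, and the bonds that change. It had no energy, no length and no saddle point. You have the same view for the moment, so look at `C1[C@H]2O[C@H:1]2[C@H:9]1[OH:4]` beside `C([C@H]1O[CH2:1]1)[CH:9]=[O:4]`.

What do the drawings tell you? In the reactant a four-membered carbon ring shares an edge with an epoxide, and C9 of that ring bears the hydroxyl group made of O4 and H4. C1 belongs to both rings. In the product the epoxide is there, the four-membered ring is gone, and C9 is an aldehyde carbon. Three bonds are redrawn: C9-C1 breaks, O4-H4 breaks, and C1-H4 forms. The carbon-oxygen bond O4-C9 rises to a double bond. Which atoms take part? C1, H4, O4 and C9, a ring of four atoms.

Now the reasoning of the forecaster. The forecaster reasoned that a hydrogen shift within four atoms is electronically unfavourable and would normally cost a great deal. It thought the hydrogen would have to be pulled off the oxygen before the carbon could accept it. Against that it expected two helpers. The forecaster argued that opening the small carbon ring would release much energy, so that C9-C1 should be weak in the reactant. The forecaster also argued that the lone pairs on O4 would support the emerging carbonyl group while C9-C1 lengthened. The barrier was therefore expected to come out under that of an ordinary alcohol fragmentation. For the geometry, the forecaster pictured C9-C1 stretched a good deal and O4-H4 appreciably but not completely broken. Weighing the energy release against the demanding hydrogen shift, it guessed a central transition state.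

The energies at ωB97X-D3/def2-TZVP are enthalpies in the gas phase, each side as the set optimised it: the energies and the saddle point come from the data set of Grambow, Pattanaik and Green, which checked that the motion of the imaginary mode fits the bonds that change and reports no path followed down from the saddle point. Ours, at B3LYP-D3(BJ)/def2-SVP on the set's geometries, are the bond orders (Wiberg, IAO basis), the IAO charges and any energy named at that level.

What does the four-membered ring look like at the saddle point? The calculation gives lengths of 1.46 Å for C1-H4 and 1.29 Å for O4-H4 and 1.89 Å for C9-C1 at the transition state. For scale, set beside these O4-H4 measuring 0.96 Å in the reactant and C9-C1 measuring 1.53 Å. The bond to carbon has its own reference, C1-H4 measuring 1.09 Å in the product. How far has each bond changed? On the bond orders: C1-H4 stands at 29% of its change in bond order at the transition state, and C9-C1 stands at 56% of its change in bond order. For the hydroxyl bond, O4-H4 stands at 66% of its change in bond order. Over the whole set, the three forming and breaking bonds have made 50% of their change in bond order on average. The carbonyl bond in the making appears as O4-C9 with a bond order of 1.18. The vibration that marks the saddle point is a single imaginary frequency of 2297i cm-1.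

And the charges? At the carbon that receives the hydrogen the calculation gives C1 with a charge of 0.03 e in the reactant and C1 with a charge of -0.16 e at the transition state. The hydrogen itself shows H4 with a charge of 0.38 e.

How high is the climb? The calculation gives a barrier of 72.8 kcal/mol above the reactant. The two sides are separated by a -12.4 kcal/mol reaction energy. For the way back you get a reverse barrier above the product that comes to 85.2 kcal/mol.

Now go through the items one at a time. On the hydroxyl bond: the blind forecast of 1.25 Å for O4-H4 at the transition state is 0.04 Å shorter than the calculated value and counts as a hit. On the ring bond: the forecast of 2.10 Å for C9-C1 is 0.21 Å longer than the calculated value. On the position of the saddle point: the blind forecast that the transition state would be central holds: the saddle point is central. On the height: the blind forecast of 45.0 kcal/mol for the barrier lies 27.8 kcal/mol under the calculated value.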